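`Clc1ccc[c:4]([N:7]=[N+:3]=[N-:5])[n:6]1`

Both molecules carry an azide group on C4 of a pyridine ring, and the ring nitrogen N6 is bonded to C4. The carbon on the other side of N6 bears the group that differs: a chlorine atom in the chloro member, `[N-:5]=[N+:3]=[N:7][c:4]1cccc(Cl)[n:6]1`, and a furan ring in the 3-furyl member, `[N-:5]=[N+:3]=[N:7][c:4]1cccc(-c2ccoc2)[n:6]1`. N6-N5 forms between the azide end and the ring nitrogen, and a ring of five atoms closes onto the pyridine. The closed forms are `Clc1ccc[c:4]2[n:7][n:3][n:5][n:6]12` for the chloro member and `c1cc(-c2ccoc2)[n:6]2[n:5][n:3][n:7][c:4]2c1` for the 3-furyl member. The varied group stands on the atom next to N6, an atom that gains a bond.

What should that group do to the closure? The forecaster pictured the lone pair of N6 reaching toward N5, with the azide taking up the density. It reasoned that anything feeding that lone pair should help the closure, and that anything draining it should hinder it. The forecaster expected chlorine to pull density away from N6, and it expected the lone pairs of chlorine to add repulsion where N5 arrives. The 3-furyl group was thought to push density through the link between the rings and enrich N6 a little. The forecaster concluded that the 3-furyl member would have the lower barrier, and it guessed a figure for the gap between the two barriers.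

Unless something else is named, an energy here is an electronic energy at ωB97M-V/def2-TZVP on geometries from B3LYP-D3(BJ)/def2-SVP in the gas phase, and a barrier is counted from the reactant at its lowest located minimum. On the direction of the effect, the blind forecast that the 3-furyl member would have the lower barrier holds: the barrier in electronic energy above the reactant at its lowest located minimum at ωB97M-V/def2-TZVP//B3LYP-D3(BJ)/def2-SVP in the gas phase for the chloro member, 21.9 kcal/mol, is higher than that for the 3-furyl member, 19.5 kcal/mol. The blind forecast of 2.5 kcal/mol for the gap by which the 3-furyl member would lie below the other, both barriers taken in electronic energy above the reactant at its lowest located minimum at ωB97M-V/def2-TZVP//B3LYP-D3(BJ)/def2-SVP in the gas phase, came out 0.1 kcal/mol too large, which counts as a hit. With chlorine on the carbon beside N6, the barrier in electronic energy above the reactant at its lowest located minimum at ωB97M-V/def2-TZVP//B3LYP-D3(BJ)/def2-SVP in the gas phase of the chloro member lies 2.4 kcal/mol above that of the 3-furyl member.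

Now the transition states. The bond to ask about is N6-N5, the one at the atom beside the varied group. In the optimised structures, N6-N5 at the transition state of the 3-furyl member, 2.00 Å, is longer than that bond at the transition state of the chloro member, 1.93 Å. By bond order is meant the Wiberg bond order in the IAO basis, at B3LYP-D3(BJ)/def2-SVP. How much of N6-N5 is there at that point? In the calculation, the share of its change in bond order that N6-N5 has made at the transition state of the 3-furyl member, 36%, and that at the transition state of the chloro member, 40%, are about the same. Where do the two transition states stand on the path? The transition state is early in both members.

Where does each closure end? Between azide and closed ring, the reaction energy in electronic energy between the separate, relaxed molecules of the two sides at ωB97M-V/def2-TZVP//B3LYP-D3(BJ)/def2-SVP in the gas phase for the chloro member, 1.3 kcal/mol, is higher than that for the 3-furyl member, -4.7 kcal/mol. For a second reading of the two barriers, the barrier in electronic energy above the reactant at its lowest located minimum at B3LYP-D3(BJ)/def2-SVP in the gas phase for the chloro member, 22.9 kcal/mol, is higher than that for the 3-furyl member, 19.6 kcal/mol.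

Does the N6-N5 distance at the transition state go along with the barrier here?

In this pair the lower barrier in electronic energy above the reactant at its lowest located minimum at ωB97M-V/def2-TZVP//B3LYP-D3(BJ)/def2-SVP in the gas phase goes with the longer N6-N5 distance at the transition state.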